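The forecaster pictured `CCC[C:3](=[O:5])[C:7]1=[C:9]([CH3:6])CCC1>>CCC/[C:3]([OH:5])=[C:7]1\CCC[C:9]1=[CH2:6]` as a hydrogen transfer across a conjugated system.

What do the structures show? The ring is five-membered and holds C7 and C9, joined by a double bond. C7 carries the carbonyl carbon C3, which bears O5 and a propyl chain. C9 carries the methyl carbon C6, and H6 is one of the hydrogens of that methyl group. In the same step H6-C6 breaks and H6-O5 forms. On the right of the arrow C6-C9 has risen to a double bond and C7-C3 has risen to a double bond, while C9-C7 and C3-O5 have each dropped to a single bond. The propyl chain and the ring methylene groups take no part in these changes.

The step drawn here, read from left to right, is a [1,5] sigmatropic shift of hydrogen from a methyl group, cis to the carbonyl group, to the oxygen of an enone or enal, giving a dienol.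

What might the transition state look like, seen from the structures alone? The forecaster reasoned that the pi bonds would shift in concert around a cyclic array. It judged that this array would be somewhat tight, with a carbon and an oxygen held apart by three atoms. The forecaster mistakenly argued that the methyl carbon-hydrogen bond would be unactivated, when in fact it is allylic, at the gamma position of the enone. On the forecaster's premise, only the extended conjugation should help the breaking bond. The forecaster expected the dienol to lie above the reactant in free energy, with a ring double bond moved into an exocyclic position. It concluded that an endothermic step through a tight geometry should have a late transition state. It reasoned that the barrier should answer to all of these features.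

What should the two bonds to H6 measure at the saddle point? The forecaster expected H6-C6 to be considerably stretched. It reasoned that H6-O5 would be the shorter of the two, since oxygen should form a shorter bond to hydrogen and the structure should have passed the midpoint toward the dienol.

How far has H6 moved from the methyl carbon at the saddle point? The calculation starts from an H6-C6 distance of 1.10 Å at the reactant end of the path and arrives at an H6-C6 distance of 1.41 Å at the transition state. The forecast of 1.38 Å for H6-C6 is 0.03 Å shorter than the calculated value and counts as a hit.

And on the oxygen side? The optimised saddle point has an H6-O5 distance of 1.24 Å. The forecast of 1.22 Å for H6-O5 is 0.02 Å shorter than the calculated value and counts as a hit. The series closes with an H6-O5 distance of 0.97 Å at the product end of the path.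

What is happening to the bonding around the array of atoms? Charges are IAO charges and bond orders are Wiberg bond orders in the IAO basis, at B3LYP-D3(BJ)/def2-SVP. For the two bonds to hydrogen the saddle point has an H6-C6 bond order of 0.43 at the transition state and an H6-O5 bond order of 0.43. The carbon frame carries a C6-C9 bond order of 1.37, a C9-C7 bond order of 1.36 and a C7-C3 bond order of 1.35. The carbonyl end has a C3-O5 bond order of 1.40.

How is charge placed on the atoms that handle the hydrogen? H6 carries 0.14 e on H6 at the reactant end of the path and then 0.27 e on H6 at the transition state. The carbon it leaves has -0.40 e on C6 at the reactant end of the path and then -0.47 e on C6 at the transition state. The oxygen that receives it has -0.43 e on O5 at the reactant end of the path and then -0.44 e on O5 at the transition state.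

Where on the path does the saddle point stand? The path runs in one stage. H6-C6 has made 56% of its change in bond order at the transition state, and H6-O5 has made 52% of its change in bond order. On average the two forming and breaking bonds stand at 54% of their change in bond order. At the transition state, H6-C6 and H6-O5 are about equally far along. The blind forecast that the transition state would be late does not hold: the saddle point is central.

What remains is the energy: what the dienol costs and how high the pass is. Here the level is ωB97M-V/def2-TZVP//B3LYP-D3(BJ)/def2-SVP in the gas phase, energies are told in free energy (harmonic, 1 M) and a barrier is measured from the minimum at the reactant end of the path, save where something else is named. Between the two ends the calculation arrives at a reaction energy that comes to 14.4 kcal/mol between the minima at the two ends of the path, in free energy (harmonic, 1 M) at ωB97M-V/def2-TZVP//B3LYP-D3(BJ)/def2-SVP in the gas phase.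

Does a surrounding medium change the pass? The barrier, counted from the reactant at its lowest located minimum, moves by 0.9 kcal/mol on the way from the gas phase into a conductor-like polarizable continuum model of acetonitrile, at B3LYP-D3(BJ)/def2-SVP, in electronic energy: the two values count as about the same. The second model of that medium gives its own figure: the barrier, counted from the reactant at its lowest located minimum, moves by 0.6 kcal/mol on the way from the gas phase into the SMD (solvation model based on density) continuum model of acetonitrile, at B3LYP-D3(BJ)/def2-SVP, in electronic energy: the two values count as about the same. The barrier, counted from the reactant at its lowest located minimum, moves by 0.4 kcal/mol on the way from the gas phase into a conductor-like polarizable continuum model of toluene, at B3LYP-D3(BJ)/def2-SVP, in electronic energy: the two values count as about the same. The companion figure reads the same way: the barrier, counted from the reactant at its lowest located minimum, moves by 0.3 kcal/mol on the way from the gas phase into the SMD (solvation model based on density) continuum model of toluene, at B3LYP-D3(BJ)/def2-SVP, in electronic energy: the two values count as about the same.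

How high, then, is the pass across the methods? Keeping the structures of the saddle point and of the minima on both sides as B3LYP-D3(BJ)/def2-SVP gave them, the barrier in free energy (harmonic, 1 M) above the minimum at the reactant end of the path in the gas phase is 27.4 kcal/mol at B3LYP-D3(BJ)/def2-SVP, 25.7 kcal/mol at PBE0-D3(BJ)/def2-SVP, 26.3 kcal/mol at PBE0-D3(BJ)/def2-TZVP, 31.0 kcal/mol at ωB97X-D/6-311+G(d,p) and 30.3 kcal/mol at ωB97M-V/def2-TZVP. The blind forecast of 40.0 kcal/mol for the barrier in free energy (harmonic, 1 M) above the minimum at the reactant end of the path at ωB97M-V/def2-TZVP//B3LYP-D3(BJ)/def2-SVP in the gas phase lies 9.7 kcal/mol over the calculated value.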